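`[H]/[N:3]=[c:5]1\onc[cH:8][cH:1]1`

Notes to self on the ring of reacting atoms: N3, C5, C8 and C1. At the saddle point these four form the ring in which every bond change of this step happens.

The step is `[H]/[N:3]=[c:5]1\onc[cH:8][cH:1]1>>C1=NO[C@:5]23[NH:3][C@H:1]2[C@H:8]13`. In the reactant `[H]/[N:3]=[c:5]1/[cH:1][cH:8]cno1` the imine nitrogen N3 hangs outside the six-membered ring, doubly bonded to C5. C5 is a ring carbon that also carries the ring oxygen. C1 is the ring neighbour of C5, and C8 comes next to C1. In the product `C1=NO[C@:5]23[NH:3][C@H:1]2[C@H:8]13` two bonds are new. N3-C1 forms, and that makes a three-membered ring out of N3, C5 and C1. C5-C8 forms, and that makes a second three-membered ring out of C5, C1 and C8. The two small rings share the bond between C5 and C1. N3-C5 drops to a single bond. C1-C8 drops to a single bond as well. The hydrogen on N3 stays on N3 throughout, so nothing outside the four atoms has to move from one partner to another.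

The saddle point and the minima on both sides were optimised at B3LYP-D3(BJ)/def2-SVP; the other levels are single points on those geometries.

Questions for later. How high is the barrier for closing two three-membered rings in the same step? Where does the product lie relative to the reactant? How much do both numbers move when the level changes?

Convention for the energies: what follows is electronic energy at B3LYP-D3(BJ)/def2-SVP in the gas phase wherever nothing else is named, with each barrier counted from the minimum at the reactant end of the path.

For the climb the calculation gives an 89.1 kcal/mol barrier in electronic energy above the minimum at the reactant end of the path at B3LYP-D3(BJ)/def2-SVP in the gas phase. For the product side it gives a reaction energy of 70.5 kcal/mol in electronic energy between the minima at the two ends of the path at B3LYP-D3(BJ)/def2-SVP in the gas phase.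

Same functional with the dispersion term switched off: the calculation gives an 88.4 kcal/mol barrier in electronic energy above the minimum at the reactant end of the path at B3LYP/def2-SVP//B3LYP-D3(BJ)/def2-SVP in the gas phase. On that term, at B3LYP-D3(BJ)/def2-SVP, in electronic energy, the D3(BJ) dispersion term moves the barrier, counted from the minimum at the reactant end of the path, by 0.6 kcal/mol, which counts as about the same. The product side comes out as a reaction energy of 70.0 kcal/mol in electronic energy between the minima at the two ends of the path at B3LYP/def2-SVP//B3LYP-D3(BJ)/def2-SVP in the gas phase.

Next functional, next basis set: the calculation gives an 84.4 kcal/mol barrier in electronic energy above the minimum at the reactant end of the path at M06-2X/def2-TZVP//B3LYP-D3(BJ)/def2-SVP in the gas phase. Against the geometry's own level, going from B3LYP-D3(BJ)/def2-SVP to M06-2X/def2-TZVP//B3LYP-D3(BJ)/def2-SVP, in electronic energy in the gas phase, lowers the barrier, counted from the minimum at the reactant end of the path, by 4.6 kcal/mol. The calculation also gives a reaction energy of 60.7 kcal/mol in electronic energy between the minima at the two ends of the path at M06-2X/def2-TZVP//B3LYP-D3(BJ)/def2-SVP in the gas phase.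

Third functional: the calculation gives an 85.3 kcal/mol barrier in electronic energy above the minimum at the reactant end of the path at ωB97M-V/def2-TZVP//B3LYP-D3(BJ)/def2-SVP in the gas phase. For the product side it gives a reaction energy of 63.5 kcal/mol in electronic energy between the minima at the two ends of the path at ωB97M-V/def2-TZVP//B3LYP-D3(BJ)/def2-SVP in the gas phase. As for the shift, going from B3LYP-D3(BJ)/def2-SVP to ωB97M-V/def2-TZVP//B3LYP-D3(BJ)/def2-SVP, in electronic energy in the gas phase, lowers the barrier, counted from the minimum at the reactant end of the path, by 3.8 kcal/mol.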